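In `O=[C:5]=[CH2:2].C[Si](C)(C)[C:4](C)=[C:6]=O>>C[Si](C)(C)[C@:4]1(C)[C:5](=O)[CH2:2][C:6]1=O`, the bonds to be made are C2-C6 and C5-C4. The step drawn here, read from left to right, is a [2+2] cycloaddition of two ketenes to a cyclobutane-1,3-dione.

What are the two molecules? One partner, `[CH2:2]=[C:5]=O`, has C2 as its methylene end, double-bonded to C5, and C5 is double-bonded to oxygen. The other partner, `C[C:4](=[C:6]=O)[Si](C)(C)C`, has the same cumulated arrangement: C4 is double-bonded to C6, and C6 is double-bonded to oxygen.

What sits at the reacting atoms? C2 carries two hydrogens. C4 carries a methyl group and a trimethylsilyl group, the latter joined to it through silicon.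

What becomes of the double bonds between the carbons? C2-C5 drops to a single bond, and C4-C6 drops to a single bond.

What does the product look like? In `C[C:4]1([Si](C)(C)C)[C:5](=O)[CH2:2][C:6]1=O` a four-membered carbon ring runs C4, C5, C2, C6 and back to C4. The methylene carbon C2 stands between the two carbonyl carbons, C5 and C6, and C4 bears the methyl and trimethylsilyl groups.

Nothing was optimised in a solvent model: the gas-phase geometries are kept, and the energy in such a model is computed on them as they are; all barriers rest on electronic energies from B3LYP-D3(BJ)/def2-SVP; barriers are heights above the separated molecules. In the gas phase this step's barrier is 24.7 kcal/mol; in a conductor-like polarizable continuum model of toluene it is 22.3 kcal/mol; the shift with the change of medium is -2.4 kcal/mol. Looking at all 51 counted steps of this class, this change of medium moves the barrier by -2.5 kcal/mol in the median; -3.5 kcal/mol to -1.7 kcal/mol covers eight of ten steps; this step, itself counted, lies within that span. Turning to a further step of this class, the barrier in the conductor-like model of toluene is estimated as the one in the gas phase less 2.5 kcal/mol; the margin on that is 1.0 kcal/mol, the span's greatest distance from the median; the margin tells how well the one medium's barrier can stand in for the other's, nothing on the continuum model's accuracy. With this step's own numbers the rule reads 24.7 kcal/mol less 2.5 kcal/mol, or 22.2 kcal/mol; computed in the conductor-like model of toluene, the barrier is 22.3 kcal/mol; the gap, 0.1 kcal/mol, lies inside the margin; without the 2.5 kcal/mol of the rule the gap is 2.4 kcal/mol.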